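A: The bonds to make and break stand on this reaction: `[N:4](C)(Cc1ccc(F)cc1)[C@@H]1CCCc2c1onc2-c1cc(c(cc1)-n1cc(nc1)C)OC.C[CH2:6][Br:5]>>COc1cc(-c2noc3c2CCC[C@H]3[N@+:4](C)(Cc2ccc(F)cc2)[CH2:6]C)ccc1-n1cnc(C)c1.[Br-:5]`. N4-C6 forms and C6-Br5 breaks. In the product N4 bears four carbon substituents and a formal positive charge, and Br5 stands alone as an anion.

B: What class of step is that?

A: As drawn, the step is a displacement of halide from an alkyl halide by a tertiary amine.

B: One saddle point, then, but what does "the barrier" mean for it? How high is it, in which kind of energy, and from where is it counted?

A: One convention comes before any number: gas-phase electronic energy is meant, counted from the isolated molecules, except where stated. The origin of both energies and geometries is the neural network potential OrbMol v2.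

B: How high, then, in bare electronic energy?

A: The calculation gives the saddle point a barrier of 30.3 kcal/mol in electronic energy above the isolated molecules. One initial conformer underlies the barrier.

B: Now go over to free energy. What happens to that figure?

A: On the scale of free energy (Grimme's treatment of low modes, 298 K, 1 atm), the barrier counted from the isolated molecules is 15.5 kcal/mol higher than in electronic energy. The computed result is a barrier of 45.8 kcal/mol in free energy above the separated molecules.

B: What exactly does the treatment of low modes do?

A: It places each vibration's entropy between that of a harmonic oscillator and that of a free rotor, the softer the vibration the closer to the rotor, while zero-point energy and enthalpy stay harmonic.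

B: Understood. Now the other question: with two partners, what second zero is there, and how far does it lie from the first?

A: In electronic energy the saddle point has a barrier of 39.1 kcal/mol in electronic energy above the complex of both partners. Counting from the two partners' complex instead of the isolated molecules puts 8.8 kcal/mol on the electronic barrier.

B: And in free energy, from that same zero?

A: There the computation shows a barrier of 41.7 kcal/mol in free energy above the partners' complex. The potential imitates ωB97M-V with def2-TZVPD.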